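How do I read these two reactions atom by atom, and what is worth comparing between them?

The place to begin is the drawings themselves: the first reaction is `C[CH:4]=[O:3].C[O:11][C:8]#N>>C[O:11][CH:4](C)[O:3][C:8]#N`, and the second reaction is `C[NH:14][C:10]1=N[CH:2]1C.C[CH:12]=[CH2:9]>>C[CH:12]([CH3:9])[CH:2](C)N=[C:10]=[N:14]C`. Every label you see belongs to one reaction alone. Keep a finger on those labels, and we will go through the atoms slowly.

Take the first reaction whole. On the left stands `C[CH:4]=[O:3]`, an aldehyde: C4 carries a methyl group and a hydrogen and is double-bonded to O3. Beside it stands `C[O:11][C:8]#N`: a methyl group sits on O11, and O11 sits on C8, the carbon of a cyano group. Neither molecule holds a ring, and neither drawing shows a charge.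

Now follow the atoms. C4-O11 forms, and O3-C8 forms. O11-C8 breaks, which takes the methoxy group off the cyano carbon and hands it to C4. C4-O3 drops to a single bond, with O3 still bonded to C4. Trace these changes with a pencil and you go round C4, O3, C8 and O11 in a closed loop: at the transition state the reacting atoms form a ring of four atoms.

At the end stands `C[O:11][CH:4](C)[O:3][C:8]#N`. C4 now holds its methyl group, its hydrogen, the methoxy oxygen O11 and O3, and O3 bears the cyano group through C8. The aldehyde's carbon-oxygen double bond is gone, and the cyano group has moved from one oxygen to the other, keeping its triple bond to nitrogen. Every hydrogen in the drawing sits on carbon, in the methyl groups and on C4, and each one keeps its bond.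

All barriers here stand at ωB97M-V/def2-TZVP on geometries from B3LYP-D3(BJ)/def2-SVP in the gas phase; each barrier is counted from the separated molecules. A frequency calculation at B3LYP-D3(BJ)/def2-SVP gives the zero-point and thermal terms; the temperature is 298.15 K. From electronic energy to free energy, the first reaction's barrier in kcal/mol reads 50.1 (electronic energy), 51.4 (zero-point energy added), 50.5 (enthalpy), 63.5 (free energy, harmonic, 1 atm), 61.7 (free energy, low modes after Grimme, 1 M).

Turn now to the second reaction. On the left stands `C[NH:14][C:10]1=N[CH:2]1C`, a three-membered ring built from C10, a ring nitrogen and C2. C10 is double-bonded to the ring nitrogen, and C2 carries a methyl group and a hydrogen. Outside the ring, C10 bears N14, and N14 carries a methyl group and the hydrogen H14. Beside it stands `C[CH:12]=[CH2:9]`, an alkene: C12 carries a methyl group and a hydrogen, and its double bond runs to C9, a methylene end.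

Here the list of changes is longer, so take it in pairs. C9-H14 forms, and N14-H14 breaks, which carries H14 from the nitrogen across to C9. C2-C12 forms, joining the ring carbon to the inner carbon of the alkene. C2-C10 breaks, and with it the ring opens. N14-C10 rises to a double bond, and C12-C9 drops to a single bond. Walk round these labels and you pass H14, N14, C10, C2, C12 and C9: at the transition state the reacting atoms form a ring of six atoms.

At the end stands `C[CH:12]([CH3:9])[CH:2](C)N=[C:10]=[N:14]C`, an open chain. N14 keeps its methyl group and is double-bonded to C10, and C10 is double-bonded to the former ring nitrogen on its other side. That unit of nitrogen, carbon and nitrogen is a carbodiimide. The former ring nitrogen holds C2, C2 keeps its methyl group and its hydrogen and holds C12, and C9 has become a methyl group on C12. Every hydrogen but H14 sits on carbon and stays there.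

The second reaction's barrier in kcal/mol: electronic energy 54.1; with zero-point energy 52.6; enthalpy 51.9; free energy (harmonic, 1 atm) 65.0; free energy (low modes after Grimme, 1 M) 63.3. At 298.15 K a move of the standard state from 1 atm to 1 M takes 1.9 kcal/mol (RT ln 24.46) off both free-energy barriers: two molecules become one saddle point in each reaction. What is left of the last step once the standard state is set aside, about +0.2 in the first reaction and about +0.2 kcal/mol in the second, is the low modes' treatment after Grimme.

Back to the drawings, and to what the two share. In each, a double bond between reacting atoms ends as a single bond: carbon to oxygen in the first reaction, carbon to carbon in the second reaction. Each product is an open chain. The differences are plain as well, and they are many. The second reaction holds no oxygen anywhere, while the first reaction has oxygen at its changing bonds and keeps its nitrogen in a cyano group whose triple bond stays whole. The ring in the second reaction's starting material opens on the way to its product, while the first reaction runs between open chains throughout. Put the two drawings next to each other and in the second reaction a hydrogen is among the atoms whose bonds form or break, in the first reaction none is; both start from two molecules and end as one; the two are paired because their electronic barriers lie within 5.0 kcal/mol, their heavy atoms within three, they share no molecule and are not of one class. In electronic energy the second reaction's barrier is the higher by 4.0 kcal/mol, in free energy (low modes after Grimme, 1 M) by 1.6 kcal/mol: the gap has shrunk by 2.4 kcal/mol. Step by step, the first reaction's barrier less the second's changes by +2.8 with zero-point energy, by -0.2 on the way to enthalpy, by -0.1 on the way to free energy and by -0.1 kcal/mol in the last step; a plus raises the first reaction's barrier against the second's. Of the four steps zero-point energy moves the gap most; among pairs of this kind (a hydrogen at the changing bonds in one reaction alone; both from two molecules to one) chosen as this one is, computed alike, in which one step leads at all, it is that step in 57 of every 100. Zero-point energy shifts the second reaction's barrier by -1.5 and the first reaction's by +1.3 kcal/mol; the lower of the two steps is the second reaction's.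

N14-H14 breaks on the nitrogen that hangs outside the ring, where N14 also carries a methyl group and stands joined to C10. The drawings show seven bonds to hydrogen at the start of the first reaction and fourteen at the start of the second. Above 2,500 cm-1 the first reaction has seven modes in the two separate molecules and seven at the saddle point, the second fourteen and thirteen; in both the first count equals the number of bonds to hydrogen atoms; N14-H14, the one bond to hydrogen that breaks in the second reaction, stands beside one such mode that is missing at its saddle point; the first reaction has no bond to hydrogen that breaks and keeps every such mode. The modes above 2,500 cm-1 move the first reaction's barrier by +0.3 and the second's by -5.3 kcal/mol: the second reaction's part is the lower; all other modes together move the first's by +1.0 and the second's by +3.8 kcal/mol. The zero-point step is the lower where a hydrogen is among the atoms whose bonds form or break, as in 67 of 100 pairs of this kind; here every pair of the kind is counted, whichever step leads, and only the two zero-point steps are compared. Stretches of bonds to hydrogen make up the modes above 2,500 cm-1; the second reaction's saddle point has one such stretch fewer than the two separate molecules, that of the bond to hydrogen that breaks, and that stretch's zero-point energy comes off the barrier; the modes above 2,500 cm-1 put 5.6 kcal/mol between the two zero-point steps, and all other modes together close 2.8 kcal/mol of that gap again.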